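The one bond that has to be made in `CS(=O)(=O)[C-:5]([N+:8](C)=[CH2:2])[C:4](C1CC1)=[O:7]>>CS(=O)(=O)[C:5]1=[C:4](C2CC2)[O:7][CH2:2][N:8]1C` is C2-O7, and no pair of atoms comes apart. The drawn bonds around it shift: N8-C2 drops to a single bond, C4-O7 drops to a single bond, and C5-C4 rises to a double bond. The reactant has a formal negative charge on C5 and a formal positive charge on N8; C5 also bears the methylsulfonyl group, C4 the cyclopropyl group and N8 a methyl group. The product carries no formal charges, and its new ring has five members. The chain C2, N8, C5, C4, O7 is already connected in the reactant, so one new bond is enough to close the ring.

As drawn, from left to right, this step is a ring closure of an acyl azomethine ylide to a 4-oxazoline.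

How high is the saddle point of this step? From where is that height counted? How far does the number move with the level of theory, and how far with the medium?

An energy now needs a convention: energies are given in electronic energy at ωB97M-V/def2-TZVP//B3LYP-D3(BJ)/def2-SVP in the gas phase and a barrier is counted from the reactant at its lowest located minimum, unless something else is named. For the saddle point of this step the calculation gives a 1.6 kcal/mol barrier at ωB97M-V/def2-TZVP//B3LYP-D3(BJ)/def2-SVP in the gas phase, in electronic energy, above the reactant at its lowest located minimum.

The reactant is a single molecule, so the count involves no separated partners. The path does offer a second starting point of its own. Counted from that point, the step has a 1.6 kcal/mol barrier at ωB97M-V/def2-TZVP//B3LYP-D3(BJ)/def2-SVP in the gas phase, in electronic energy, above the minimum at the reactant end of the path.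

Now the level of theory, with the geometries kept fixed and the energy taken again with other functionals. On the geometries optimised at B3LYP-D3(BJ)/def2-SVP, the saddle point's and those of the minima on both sides, the barrier in electronic energy above the reactant at its lowest located minimum in the gas phase comes to 3.3 kcal/mol at B3LYP-D3(BJ)/def2-SVP, 4.0 kcal/mol at M06-2X/def2-TZVP, 1.5 kcal/mol at PBE0-D3(BJ)/def2-TZVP, 2.7 kcal/mol at ωB97X-D/6-311+G(d,p) and 1.6 kcal/mol at ωB97M-V/def2-TZVP. Each of these values can then be set against the level that produced the geometries. Taking the comparisons one at a time, going from B3LYP-D3(BJ)/def2-SVP to M06-2X/def2-TZVP//B3LYP-D3(BJ)/def2-SVP, in electronic energy in the gas phase, moves the barrier, counted from the reactant at its lowest located minimum, by 0.7 kcal/mol: the two values count as about the same. Next, going from B3LYP-D3(BJ)/def2-SVP to PBE0-D3(BJ)/def2-TZVP//B3LYP-D3(BJ)/def2-SVP, in electronic energy in the gas phase, lowers the barrier, counted from the reactant at its lowest located minimum, by 1.8 kcal/mol. Then, going from B3LYP-D3(BJ)/def2-SVP to ωB97X-D/6-311+G(d,p)//B3LYP-D3(BJ)/def2-SVP, in electronic energy in the gas phase, moves the barrier, counted from the reactant at its lowest located minimum, by 0.6 kcal/mol: the two values count as about the same.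

The medium comes last, through continuum models of two solvents. Turning to the first solvent, going from the gas phase to a conductor-like polarizable continuum model of acetonitrile at B3LYP-D3(BJ)/def2-SVP, in electronic energy, raises the barrier, counted from the reactant at its lowest located minimum, by 1.3 kcal/mol, while going from the gas phase to the SMD (solvation model based on density) continuum model of acetonitrile at B3LYP-D3(BJ)/def2-SVP, in electronic energy, moves the barrier, counted from the reactant at its lowest located minimum, by 0.7 kcal/mol: the two values count as about the same. In the same way, going from the gas phase to a conductor-like polarizable continuum model of toluene at B3LYP-D3(BJ)/def2-SVP, in electronic energy, moves the barrier, counted from the reactant at its lowest located minimum, by 0.7 kcal/mol: the two values count as about the same, while going from the gas phase to the SMD (solvation model based on density) continuum model of toluene at B3LYP-D3(BJ)/def2-SVP, in electronic energy, moves the barrier, counted from the reactant at its lowest located minimum, by 0.2 kcal/mol: the two values count as about the same.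

Where does the step lead? The step has a reaction energy of -16.2 kcal/mol at ωB97M-V/def2-TZVP//B3LYP-D3(BJ)/def2-SVP in the gas phase, in electronic energy, between the minima at the two ends of the path. It also has a reaction energy of -9.9 kcal/mol at B3LYP-D3(BJ)/def2-SVP in the gas phase, in electronic energy, between the minima at the two ends of the path.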